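What has to happen to the bonds? In `C[CH:2]1[NH:5][CH2:9][CH:8](O)[CH:4]1N` two ring bonds are at stake: C4-C2 breaks, and C8-C9 breaks. The ring of the reactant is made of C2, N5, C9, C8 and C4, so cutting these two bonds leaves two fragments. One fragment keeps C2, N5 and C9 and is drawn as `C[CH-:2][NH+:5]=[CH2:9]`, with a negative formal charge on C2 and a positive one on N5. The other keeps C4 and C8 and is drawn as `N/[CH:4]=[CH:8]\O`; there C8-C4 rises to a double bond, with the amino group on C4 and the hydroxyl group on C8. In the charged fragment C9-N5 rises to a double bond. At the saddle point the reacting atoms form a ring of five atoms.

A sceptic now asks what a barrier for this step means. Counted from where, in which kind of energy, in which medium, and on whose geometries? The convention comes before any number: barriers are counted from the minimum at the reactant end of the path; unless something else is named they are given in electronic energy, in the gas phase, at B3LYP-D3(BJ)/def2-SVP. The saddle point and the minima on both sides of it were optimised there, and each other level is a single point on those structures.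

How high is the climb, and how does the number depend on the level that is asked? The calculation gives a plain reply: with the saddle point and the minima on both sides kept as optimised at B3LYP-D3(BJ)/def2-SVP, the barrier in electronic energy above the minimum at the reactant end of the path in the gas phase comes to 64.3 kcal/mol at B3LYP/def2-SVP, 71.3 kcal/mol at M06-2X/def2-TZVP and 64.3 kcal/mol at B3LYP-D3(BJ)/def2-SVP.

What about the energy between the two ends of the path? For the geometry's own level the calculation gives a reaction energy of 53.7 kcal/mol in electronic energy between the minima at the two ends of the path at B3LYP-D3(BJ)/def2-SVP in the gas phase. With the dispersion term left out it gives a reaction energy of 50.3 kcal/mol in electronic energy between the minima at the two ends of the path at B3LYP/def2-SVP//B3LYP-D3(BJ)/def2-SVP in the gas phase. The other functional with its own basis set yields a reaction energy of 62.0 kcal/mol in electronic energy between the minima at the two ends of the path at M06-2X/def2-TZVP//B3LYP-D3(BJ)/def2-SVP in the gas phase.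

What does the dispersion term alone do to the barrier? According to the calculation, at B3LYP-D3(BJ)/def2-SVP, in electronic energy, the D3(BJ) dispersion term moves the barrier, counted from the minimum at the reactant end of the path, by 0.0 kcal/mol, which counts as about the same. And what does the change of functional and basis set do? Here the calculation finds that going from B3LYP-D3(BJ)/def2-SVP to M06-2X/def2-TZVP//B3LYP-D3(BJ)/def2-SVP, in electronic energy in the gas phase, raises the barrier, counted from the minimum at the reactant end of the path, by 7.0 kcal/mol.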